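The forecaster looked at the two structures on our board and thought of the ring before anything else. Here is the step, with its labels: `C/[CH:7]=[CH:10]/[CH2:1][O:5][c:11]1cc[c:3](-c2ccoc2)[cH:4][cH:8]1>>C[C@H:7]([CH:10]=[CH2:1])[C@@H:8]1[C:11](=[O:5])C=C[C:3](c2ccoc2)=[CH:4]1`. As drawn, from left to right, this step is a Claisen-type [3,3]-sigmatropic rearrangement of an allyl vinyl or allyl aryl ether, sulfide or amine.

Let us read the drawing slowly. On the left, O5 joins C11 of a benzene ring to C1, and C1 is the end of a chain that runs on through a double bond between C10 and C7. C7 bears a methyl group. C8 is a ring carbon bonded to C11, and C4 lies between C8 and C3. C3 stands opposite C11 in the ring and carries a furan ring. On the right, the chain hangs from C8 by way of C7, and its double bond now sits at the end. Reading across the arrow, C8-C7 forms and O5-C1 breaks. C11-O5 rises to a double bond, C1-C10 rises to a double bond, and C10-C7 drops to a single bond. In the ring, C8-C11 and C8-C4 drop to single bonds, and C4-C3 rises to a double bond. We are asking about the boat path, where the six atoms of the ring in which the bonds form and break lie roughly as in the boat form of cyclohexane.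

Now the forecaster's reasoning, as we would retell it at the board. The forecaster reasoned that the ring would have to stop being a benzene ring on its way to the ketone on the right. That loss should make this step cost more than the same shift in an allyl vinyl ether. The forecaster expected the boat to add to the cost over a chair, with the methyl group on C7 pressing toward the edge of the ring. It judged the help from the methyl group and from the furan-bearing ring to be small. The forecaster inferred its barrier from these costs. It expected O5-C1 to be stretched at the transition state and C8-C7 to be still clearly long. The forecaster concluded that the transition state would be central between reactant and ketone.

We turn to the calculation and take the bonds one at a time, beginning with the one that breaks. For this bond the calculation sets out an O5-C1 distance of 1.42 Å at the reactant end of the path and an O5-C1 distance of 2.37 Å at the transition state. The forecast of 2.05 Å for O5-C1 turned out 0.32 Å too short. On the forming side of the ring we have a C8-C7 distance of 1.57 Å at the product end of the path and a C8-C7 distance of 2.30 Å at the transition state. The forecast of 2.25 Å for C8-C7 turned out 0.05 Å too short, which counts as a hit.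

Next we ask how far each bond has come at the saddle point. For that we need a common yardstick: by bond order is meant the Wiberg bond order in the IAO basis, by charge the IAO charge, at B3LYP-D3(BJ)/def2-SVP. The two bonds in question show C8-C7 with a bond order of 0.33 at the transition state and O5-C1 with a bond order of 0.16. C8-C7 has made 35% of its change in bond order, and O5-C1 has made 83% of its change in bond order. On average the two forming and breaking bonds stand at 59% of their change in bond order. The blind forecast that the transition state would be central holds: this is a central transition state. As for the sequence, along the path C8-C7 lags behind O5-C1. Along the path the bonds change in one stage.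

What do the other bonds look like at that same point? Around the ring we write down C8-C11 with a bond order of 1.14 at the transition state, C8-C4 with a bond order of 1.31 and C4-C3 with a bond order of 1.49. The new carbonyl and the new end of the chain show C11-O5 with a bond order of 1.53 and C1-C10 with a bond order of 1.63. Two charges deserve a place on the board as well. The oxygen gives us O5 with a charge of -0.33 e at the reactant end of the path and O5 with a charge of -0.46 e at the transition state. The carbon it parts from gives us C1 with a charge of -0.04 e at the reactant end of the path and C1 with a charge of -0.18 e at the transition state.

That leaves the energies, and we fix our convention before writing any down: unless something else is named, barriers are counted from the reactant at its lowest located minimum and given in electronic energy, in the gas phase, at ωB97M-V/def2-TZVP//B3LYP-D3(BJ)/def2-SVP. For the two ends of the path we have a 10.8 kcal/mol reaction energy in electronic energy between the reactant and the product, each at its lowest located minimum at ωB97M-V/def2-TZVP//B3LYP-D3(BJ)/def2-SVP in the gas phase. How high is the saddle point between them? The barrier in electronic energy above the reactant at its lowest located minimum in the gas phase, always with the saddle point and the minima on both sides as optimised at B3LYP-D3(BJ)/def2-SVP, comes to 36.0 kcal/mol at B3LYP-D3(BJ)/def2-SVP, 42.4 kcal/mol at M06-2X/6-311+G(d,p), 45.6 kcal/mol at M06-2X/6-31G(d), 38.6 kcal/mol at PBE0-D3(BJ)/def2-TZVP and 43.1 kcal/mol at ωB97M-V/def2-TZVP. The blind forecast of 37.5 kcal/mol for the barrier in electronic energy above the reactant at its lowest located minimum at ωB97M-V/def2-TZVP//B3LYP-D3(BJ)/def2-SVP in the gas phase turned out 5.6 kcal/mol too low.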